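Student: How high is the barrier of this step, and from where do I count it?

Tutor: Let us start with what is drawn: `C[S:5]C.CC[S@+:2](C)[CH3:7]>>C[S+:5](C)[CH3:7].CC[S:2]C`. On the left, S5 is a neutral sulfur that carries two methyl groups. S2 carries the positive charge and three groups: an ethyl group, a methyl group and the methyl carbon C7. C7 has three hydrogens beside its bond to S2. On the right, C7 stands on S5, which now carries the positive charge and three methyl groups, and S2 is a neutral sulfur with its ethyl and methyl groups. So the bond S5-C7 forms and the bond C7-S2 breaks. As drawn, from left to right, this step is a bimolecular transfer of an alkyl group from an onium salt to a sulfide.

Before any numbers, here is how the step should look from the structures alone. The forecaster reasoned that a bare methyl group should be open to attack from the back. It expected sulfur to do well on both sides, as nucleophile and as leaving group. The forecaster pictured a fairly symmetric transition state with the positive charge spread over both sulfur atoms.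

The forecaster judged the step to be a swap of a methyl for an ethyl substituent. It reasoned that an ethyl group should donate electron density slightly better than a methyl group. The forecaster inferred that the ethyl-bearing sulfonium ion should be marginally better stabilized than the trimethylsulfonium ion, and that the neutral sulfides should differ negligibly. The step should therefore be very nearly thermoneutral and slightly uphill.

Now to your question. Here the level is ωB97M-V/def2-TZVP//B3LYP-D3(BJ)/ma-def2-SVP (with p functions on hydrogen) in a conductor-like polarizable continuum model of acetonitrile, energies are told in electronic energy and a barrier is measured from the separated molecules, save where something else is named; the geometries were optimised in that medium too. The calculation finds a 25.4 kcal/mol barrier above the separated molecules, in electronic energy at ωB97M-V/def2-TZVP//B3LYP-D3(BJ)/ma-def2-SVP (with p functions on hydrogen) in a conductor-like polarizable continuum model of acetonitrile. The blind forecast of 23.0 kcal/mol for the barrier in electronic energy above the separated molecules at ωB97M-V/def2-TZVP//B3LYP-D3(BJ)/ma-def2-SVP (with p functions on hydrogen) in a conductor-like polarizable continuum model of acetonitrile lies 2.4 kcal/mol under the calculated value.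

Next, the starting point. The two partners also form a complex at the reactant end of the path, and that minimum serves as a second zero. That second zero gives a 27.2 kcal/mol barrier above the complex of the two partners, in electronic energy at ωB97M-V/def2-TZVP//B3LYP-D3(BJ)/ma-def2-SVP (with p functions on hydrogen) in a conductor-like polarizable continuum model of acetonitrile. The gap between the two zeros can also be read at the level used for the geometries. Counted from the complex of the two partners the barrier in electronic energy at B3LYP-D3(BJ)/ma-def2-SVP (with p functions on hydrogen) in a conductor-like polarizable continuum model of acetonitrile is 2.5 kcal/mol higher than counted from the separated molecules. One caution: in a basis of this size each partner borrows the other's basis functions once the two are close, which lowers the complex and the transition state by a few kcal/mol against the separated molecules (basis-set superposition).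

Now hold the geometries fixed and change only the method for the energy. The barrier in electronic energy above the separated molecules in a conductor-like polarizable continuum model of acetonitrile, always with the saddle point and the minima on both sides as optimised at B3LYP-D3(BJ)/ma-def2-SVP (with p functions on hydrogen), comes to 18.3 kcal/mol at B3LYP-D3(BJ)/ma-def2-SVP (with p functions on hydrogen), 19.3 kcal/mol at B3LYP-D3(BJ)/def2-TZVP, 24.3 kcal/mol at M06-2X/def2-TZVP, 21.7 kcal/mol at PBE0-D3(BJ)/def2-TZVP and 25.4 kcal/mol at ωB97M-V/def2-TZVP.

Last comes the medium, one continuum at a time. Going from the gas phase to a conductor-like polarizable continuum model of acetonitrile at B3LYP-D3(BJ)/ma-def2-SVP (with p functions on hydrogen), both on the geometries optimised in a conductor-like polarizable continuum model of acetonitrile, in electronic energy, raises the barrier, counted from the separated molecules, by 9.4 kcal/mol. A second medium gives a second figure: going from the gas phase to a conductor-like polarizable continuum model of dichloromethane at B3LYP-D3(BJ)/ma-def2-SVP (with p functions on hydrogen), both on the geometries optimised in a conductor-like polarizable continuum model of acetonitrile, in electronic energy, raises the barrier, counted from the separated molecules, by 8.7 kcal/mol. A third completes the comparison: going from the gas phase to a conductor-like polarizable continuum model of water at B3LYP-D3(BJ)/ma-def2-SVP (with p functions on hydrogen), both on the geometries optimised in a conductor-like polarizable continuum model of acetonitrile, in electronic energy, raises the barrier, counted from the separated molecules, by 9.6 kcal/mol.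

Finally, where does the step lead? The step has a reaction energy of 0.1 kcal/mol between the separate, relaxed molecules of the two sides, in electronic energy at ωB97M-V/def2-TZVP//B3LYP-D3(BJ)/ma-def2-SVP (with p functions on hydrogen) in a conductor-like polarizable continuum model of acetonitrile. The blind forecast of 1.5 kcal/mol for the reaction energy in electronic energy between the separate, relaxed molecules of the two sides at ωB97M-V/def2-TZVP//B3LYP-D3(BJ)/ma-def2-SVP (with p functions on hydrogen) in a conductor-like polarizable continuum model of acetonitrile lies 1.4 kcal/mol over the calculated value and counts as a hit. The path shows a reaction energy of -0.1 kcal/mol between the minima at the two ends of the path, in electronic energy at ωB97M-V/def2-TZVP//B3LYP-D3(BJ)/ma-def2-SVP (with p functions on hydrogen) in a conductor-like polarizable continuum model of acetonitrile. The calculation also gives a reaction energy of 0.3 kcal/mol between the minima at the two ends of the path, in electronic energy at B3LYP-D3(BJ)/ma-def2-SVP (with p functions on hydrogen) in a conductor-like polarizable continuum model of acetonitrile.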